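`C[C@:7]1(C2OCCO2)[CH:9]=[CH:3][CH2:5]1`

A: The ring carbon C7 carries a methyl group and a dioxolane ring. Its neighbours in the ring are C9, which bears one hydrogen, and the methylene end C5. C3 bears one hydrogen and joins C9 by a double bond.

B: Then write out the step.

A: As drawn, it runs `C[C@:7]1(C2OCCO2)[CH:9]=[CH:3][CH2:5]1>>C/[C:7](C1OCCO1)=[CH:9]\[CH:3]=[CH2:5]`.

B: Which bonds change?

A: C7-C5 breaks. C7-C9 rises to a double bond, C3-C5 rises to a double bond, and C9-C3 drops to a single bond. The step drawn here, read from left to right, is an electrocyclic ring opening of a cyclobutene.

B: What would one expect from these structures?

A: The forecaster reasoned that a quaternary C7 would weaken the bond that breaks and lower the barrier somewhat relative to the parent ring. The forecaster judged that neither group on C7 would change the electronic character much. It expected a barrier a bit below the parent's. The forecaster also expected the opened ring and the conjugated diene product to make the step exothermic.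

B: Before any number, what convention applies?

A: Energies are given in electronic energy at ωB97M-V/def2-TZVP//B3LYP-D3(BJ)/def2-SVP in the gas phase, unless something else is named, and a barrier is counted from the reactant at its lowest located minimum.

B: How high is the climb?

A: The opening costs a barrier of 43.3 kcal/mol in electronic energy above the reactant at its lowest located minimum at ωB97M-V/def2-TZVP//B3LYP-D3(BJ)/def2-SVP in the gas phase. The blind forecast of 31.0 kcal/mol for the barrier in electronic energy above the reactant at its lowest located minimum at ωB97M-V/def2-TZVP//B3LYP-D3(BJ)/def2-SVP in the gas phase was 12.3 kcal/mol too low.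

B: Suppose we add the vibrations.

A: The next rung is a barrier of 41.3 kcal/mol in electronic energy with zero-point energy above the reactant at its lowest located minimum at ωB97M-V/def2-TZVP//B3LYP-D3(BJ)/def2-SVP in the gas phase. After it comes a barrier of 41.4 kcal/mol in enthalpy above the reactant at its lowest located minimum at ωB97M-V/def2-TZVP//B3LYP-D3(BJ)/def2-SVP in the gas phase.

B: So the free energy of activation is the free energy of the saddle point minus that of the reactant?

A: Yes. The calculation has a barrier of 40.6 kcal/mol in free energy (harmonic, 1 atm) above the reactant at its lowest located minimum at ωB97M-V/def2-TZVP//B3LYP-D3(BJ)/def2-SVP in the gas phase. The other standard state gives a barrier of 40.6 kcal/mol in free energy (harmonic, 1 M) above the reactant at its lowest located minimum at ωB97M-V/def2-TZVP//B3LYP-D3(BJ)/def2-SVP in the gas phase.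

B: And with the low modes treated separately?

A: Then the step shows a barrier of 41.0 kcal/mol in free energy (low modes after Grimme, 1 atm) above the reactant at its lowest located minimum at ωB97M-V/def2-TZVP//B3LYP-D3(BJ)/def2-SVP in the gas phase. Its companion entry is a barrier of 41.0 kcal/mol in free energy (low modes after Grimme, 1 M) above the reactant at its lowest located minimum at ωB97M-V/def2-TZVP//B3LYP-D3(BJ)/def2-SVP in the gas phase.

B: Now keep the geometries and change the method.

A: With the saddle point and the minima on both sides kept as optimised at B3LYP-D3(BJ)/def2-SVP, the barrier in electronic energy above the reactant at its lowest located minimum in the gas phase comes to 39.6 kcal/mol at B3LYP-D3(BJ)/def2-SVP, 39.5 kcal/mol at B3LYP/6-31G(d), 43.4 kcal/mol at M06-2X/6-311+G(d,p), 43.7 kcal/mol at PBE0-D3(BJ)/def2-SVP and 43.3 kcal/mol at ωB97M-V/def2-TZVP.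

B: What is each shift against the method of the geometry?

A: First, in electronic energy in the gas phase, the change from B3LYP-D3(BJ)/def2-SVP to B3LYP/6-31G(d)//B3LYP-D3(BJ)/def2-SVP moves the barrier, counted from the reactant at its lowest located minimum, by 0.1 kcal/mol, which counts as about the same. Next, in electronic energy in the gas phase, the change from B3LYP-D3(BJ)/def2-SVP to M06-2X/6-311+G(d,p)//B3LYP-D3(BJ)/def2-SVP raises the barrier, counted from the reactant at its lowest located minimum, by 3.9 kcal/mol. Finally, in electronic energy in the gas phase, the change from B3LYP-D3(BJ)/def2-SVP to PBE0-D3(BJ)/def2-SVP//B3LYP-D3(BJ)/def2-SVP raises the barrier, counted from the reactant at its lowest located minimum, by 4.1 kcal/mol.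

B: Does a continuum medium move it?

A: For one solvent, going from the gas phase to a conductor-like polarizable continuum model of acetonitrile at B3LYP-D3(BJ)/def2-SVP, in electronic energy, moves the barrier, counted from the reactant at its lowest located minimum, by 0.4 kcal/mol, which counts as about the same, and going from the gas phase to the SMD (solvation model based on density) continuum model of acetonitrile at B3LYP-D3(BJ)/def2-SVP, in electronic energy, moves the barrier, counted from the reactant at its lowest located minimum, by 0.1 kcal/mol, which counts as about the same. For the other, going from the gas phase to a conductor-like polarizable continuum model of toluene at B3LYP-D3(BJ)/def2-SVP, in electronic energy, moves the barrier, counted from the reactant at its lowest located minimum, by 0.2 kcal/mol, which counts as about the same, and going from the gas phase to the SMD (solvation model based on density) continuum model of toluene at B3LYP-D3(BJ)/def2-SVP, in electronic energy, moves the barrier, counted from the reactant at its lowest located minimum, by 0.3 kcal/mol, which counts as about the same.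

B: Where does the step lead?

A: The calculation arrives at a reaction energy of -5.6 kcal/mol in electronic energy between the minima at the two ends of the path at ωB97M-V/def2-TZVP//B3LYP-D3(BJ)/def2-SVP in the gas phase. Beside it stands a reaction energy of -9.1 kcal/mol in electronic energy between the minima at the two ends of the path at B3LYP-D3(BJ)/def2-SVP in the gas phase. The last entry is a reaction energy of -7.4 kcal/mol in electronic energy between the separate, relaxed molecules of the two sides at ωB97M-V/def2-TZVP//B3LYP-D3(BJ)/def2-SVP in the gas phase. The blind forecast of -11.0 kcal/mol for the reaction energy in electronic energy between the separate, relaxed molecules of the two sides at ωB97M-V/def2-TZVP//B3LYP-D3(BJ)/def2-SVP in the gas phase was 3.6 kcal/mol too low.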